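`c1cc([C:9]([O:7][CH2:2][CH:5]=[CH2:4])=[S:1])ccn1>>c1cc([C:9](=[O:7])[S:1][CH2:4][CH:5]=[CH2:2])ccn1`

`CC(C)[C:9]([O:7][CH2:2][CH:5]=[CH2:4])=[S:1]>>CC(C)[C:9](=[O:7])[S:1][CH2:4][CH:5]=[CH2:2]`

Taken from left to right as drawn, the one reaction is a [3,3] rearrangement of an O-allylic thiono compound to the S-allylic thiolo compound, drawn as one step and so is the other.

One group is all that separates the two: the 4-pyridyl member has a 4-pyridyl ring on C9, and the isopropyl member has an isopropyl group on the same atom. On the left-hand side of each reaction, C9 carries a double bond to S1 and a single bond to O7, and O7 holds an allyl chain through C2, with C5 in the middle and a terminal alkene between C5 and C4. On the right-hand side, C9 carries a double bond to O7 and a single bond to S1, and S1 holds the allyl chain through C4, with the terminal alkene between C5 and C2. The right-hand side thus has the new bond S1-C4, and O7-C2 is gone, in both members alike. On each side the varied group sits directly on C9, an atom with no new bond and no lost bond, whose bonds to S1 and O7 differ in order between the sides. S1 and O7, next to C9, are where the new bond and the lost bond end; C2, C5 and C4 lie further off.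

The four numbers rest on the structures optimised at B3LYP-D3(BJ)/def2-SVP; reaction energies are ranked with their signs, the more negative being the lower, and not ranked at 1.0 kcal/mol or less apart; both reaction energies are defined alike: the difference between the reactant and the product, each at its lowest located minimum, with the left-hand side subtracted; neither the kind of energy nor the medium changes: each number is an electronic reaction energy in the gas phase.

Taken at B3LYP-D3(BJ)/def2-SVP, the reaction energy is -10.5 kcal/mol in the 4-pyridyl member's case and -12.3 kcal/mol in the isopropyl member's; the difference comes to 1.8 kcal/mol, and the lower value belongs to the isopropyl member.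

At B3LYP-D3(BJ)/def2-TZVP the 4-pyridyl member shows a reaction energy of -12.9 kcal/mol, the isopropyl member one of -15.1 kcal/mol: a difference of 2.2 kcal/mol, and the isopropyl member lies lower.

The difference, the isopropyl member's reaction energy less the 4-pyridyl member's, is what a formal exchange would cost or give: the isopropyl member's reaction forwards together with the 4-pyridyl member's backwards.

On going from B3LYP-D3(BJ)/def2-SVP to B3LYP-D3(BJ)/def2-TZVP the reaction energy of the 4-pyridyl member shifts by -2.4 kcal/mol, the one of the isopropyl member by -2.8 kcal/mol; the difference was -1.8 kcal/mol and becomes -2.2 kcal/mol: a change of 0.4 kcal/mol.

The count for this class covers 143 pairs built from 121 reactions: by size, reaction energies shift by 2.5 kcal/mol in the median and differences change by 0.4 kcal/mol; eight in ten differences change by no more than 0.7 kcal/mol; a lower member is named at B3LYP-D3(BJ)/def2-SVP in 64 pairs; at B3LYP-D3(BJ)/def2-TZVP that member stays lower in 52, gives way in none, and the call is too close in 12; this pair was itself counted.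

For a pair of the class that was not counted, the difference at B3LYP-D3(BJ)/def2-SVP is kept as the estimate at B3LYP-D3(BJ)/def2-TZVP, with 0.7 kcal/mol either way covering eight cases out of ten; the lower member stays the lower in 52 of 64 pairs that can be ranked; one reaction energy alone shifts by 2.5 kcal/mol in the median, at least double the 0.4 kcal/mol of a difference; the accuracy of either level is not what these counts test.

Held against that rule, this pair's difference changes by 0.4 kcal/mol, within the rule's 0.7 kcal/mol; and the isopropyl member keeps the lower reaction energy from B3LYP-D3(BJ)/def2-SVP to B3LYP-D3(BJ)/def2-TZVP.

How often such an estimate holds was counted on some computed cases of the class; for further cases it may hold less often.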